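`CCOC(=O)[C@H:1]1[CH:3]=[N:4][CH2:2]1`

Start with what you can read off the drawing. The ring has four atoms: C1, C3, N4 and C2. An ethyl ester group sits on C1, which also carries one hydrogen. C1 is joined to C3 and to the methylene carbon C2. C3 carries a single hydrogen and a double bond to N4, and N4 closes the ring through its single bond to C2. Here is the step as drawn: `CCOC(=O)[C@H:1]1[CH:3]=[N:4][CH2:2]1>>CCOC(=O)/[CH:1]=[CH:3]\[N:4]=[CH2:2]`. As drawn, from left to right, this step is a four-electron ring opening of a 1-azetine.

What has to change? C1-C2 breaks. C1-C3 rises to a double bond, N4-C2 rises to a double bond, and C3-N4 drops to a single bond. So ask yourself: how long is the breaking bond at the saddle point? In the calculation the reactant end of the path has a C1-C2 distance of 1.57 Å at the reactant end of the path, and the optimised saddle point has a C1-C2 distance of 2.16 Å at the transition state.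

Now a word on terms: by bond order is meant the Wiberg bond order in the IAO basis, by charge the IAO charge, at B3LYP-D3(BJ)/def2-SVP. How far has each bond come? The breaking bond appears as C1-C2 with a bond order of 0.54 at the transition state, and C1-C2 stands at 46% of its change in bond order. The other three bonds appear as C1-C3 with a bond order of 1.26, N4-C2 with a bond order of 1.35 and C3-N4 with a bond order of 1.64.

What about the charge at the two ends of the breaking bond? At the ester end you have -0.20 e on C1 at the reactant end of the path and -0.24 e on C1 at the transition state. At the methylene end you have -0.11 e on C2 at the reactant end of the path and -0.07 e on C2 at the transition state.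

Where between reactant and product does this structure lie? The saddle point is central, and along the path the bonds change in one stage.

Now you can turn to the energy. Barriers are counted from the minimum at the reactant end of the path; unless something else is named they are given in electronic energy, in the gas phase, at ωB97M-V/def2-TZVP//B3LYP-D3(BJ)/def2-SVP. How high is the climb? The calculation gives a barrier of 35.6 kcal/mol in electronic energy above the minimum at the reactant end of the path at ωB97M-V/def2-TZVP//B3LYP-D3(BJ)/def2-SVP in the gas phase. And where does the step end? You arrive at a reaction energy in electronic energy between the minima at the two ends of the path at ωB97M-V/def2-TZVP//B3LYP-D3(BJ)/def2-SVP in the gas phase that comes to -3.0 kcal/mol.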